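Bonds to make in `Clc1ccc([N:1]=[N+:9]=[N-:3])cc1.C[C:8]#[C:2]CO>>C[c:8]1[n:1](-c2ccc(Cl)cc2)[n:9][n:3][c:2]1CO`: N1-C8 and N3-C2. As drawn, from left to right, this step is a 1,3-dipolar cycloaddition of an azide to an alkyne. Nothing in the drawing breaks outright: C8-C2 stays bonded, a triple bond on the left and a ring bond on the right, and N1-N9 and N9-N3 stay bonded as well, both ring bonds on the right. The labels do not run in ring order, so read them off with care. In the azide `[N-:3]=[N+:9]=[N:1]c1ccc(Cl)cc1`, N1 is the nitrogen on the chlorophenyl ring, N9 is the central nitrogen with the formal plus charge, and N3 is the terminal nitrogen with the formal minus charge. The chlorine stands para to N1 on the benzene ring. In the alkyne `C[C:8]#[C:2]CO`, C8 carries the methyl group and C2 carries the hydroxymethyl group. So the new bonds put N1 on the methyl-bearing carbon and N3 on the carbon with the hydroxymethyl group. On the left the two partners are separate molecules; on the right there is one. The drawn product `C[c:8]1[c:2](CO)[n:3][n:9][n:1]1-c1ccc(Cl)cc1` has a five-membered ring, running C8, N1, N9, N3, C2 and back to C8, with the chlorophenyl ring on N1, the methyl group on C8 and the hydroxymethyl group on C2.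

Before any numbers, two conventions. Unless the sentence names something else, read every energy as electronic energy at B3LYP-D3(BJ)/def2-SVP in the gas phase and every barrier as measured from the complex of the two partners. And by bond order is meant the Wiberg bond order in the IAO basis.

Take the two new bonds, N1-C8 and N3-C2, as the distances to watch along the path. At 24% of the stretch of the path in which the bonds change, the electronic energy at B3LYP-D3(BJ)/def2-SVP in the gas phase is 23.7 kcal/mol above the complex of the two partners, with N1-C8 at 2.34 Å (bond order 0.20), N3-C2 at 2.15 Å (0.28). Along the path the bonds change in one stage.

How high does the path go? The calculation gives a barrier of 23.9 kcal/mol above the complex of the two partners, in electronic energy at B3LYP-D3(BJ)/def2-SVP in the gas phase. Beside it stands a barrier of 26.4 kcal/mol above the complex of the two partners, in electronic energy at ωB97M-V/def2-TZVP//B3LYP-D3(BJ)/def2-SVP in the gas phase.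

Where does the transition state lie? 28% of the stretch of the path in which the bonds change lies before the transition state. And how far have the bond changes come there? Judged by how far the bond changes have come at the transition state, 22% on average (under 40% early, over 60% late), the transition state is early; the per cent of the stretch says where it lies on the way, which is another measure.

Then back to N1-C8 and N3-C2, on the product side of the transition state. At 96% of the stretch of the path in which the bonds change, the electronic energy at B3LYP-D3(BJ)/def2-SVP in the gas phase is 39.6 kcal/mol below the complex of the two partners, with N1-C8 at 1.51 Å (bond order 1.11), N3-C2 at 1.38 Å (1.25). The point at 96% of that stretch is not the path's end: its energy stands 19.7 kcal/mol above the minimum at the product end of the path. Overall the calculation finds a reaction energy of -59.3 kcal/mol between the minima at the two ends of the path, in electronic energy at B3LYP-D3(BJ)/def2-SVP in the gas phase.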